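The diene `[CH2:1]=[CH:8]/[CH:2]=[CH:9]/C` carries a methyl group on C9, while its other terminus C1 is a plain methylene end. In the alkene partner `CC(=O)/[CH:5]=[CH:4]/Cl`, C5 bears the acetyl group and C4 bears chlorine. As drawn, C1-C5 forms and C9-C4 forms, so a cyclohexene ring closes, giving `CC(=O)[C@H]1CC=C[C@H](C)[C@@H]1Cl`. In it the methyl-bearing carbon and the chlorine-bearing carbon are neighbours. The reacting atoms form a ring of six at the saddle point, whose shape is exo, with the acetyl carbonyl s-cis to the reacting double bond beside it.

How high should the climb be? The forecaster reasoned that C1 is the better donor end of the diene and that C4 is the better acceptor end of the alkene. It reasoned that this pairing of termini leaves the polarizations unaligned, which should cost energy. The forecaster thought that the exo approach and the closeness of methyl and chlorine would add further penalties on top of a plain diene and enone case. For the reaction energy, the forecaster expected a strongly downhill step from the trade of two pi bonds for two sigma bonds. It expected the release to be trimmed by the adjacent methyl and chlorine and by the lost conjugation of the enone.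

A convention comes before any number: energies are given in electronic energy at ωB97M-V/def2-TZVP//B3LYP-D3(BJ)/def2-SVP in the gas phase, unless something else is named, and a barrier is counted from the separated molecules. For the saddle point the calculation finds a 17.3 kcal/mol barrier in electronic energy above the separated molecules at ωB97M-V/def2-TZVP//B3LYP-D3(BJ)/def2-SVP in the gas phase. The blind forecast of 22.0 kcal/mol for the barrier in electronic energy above the separated molecules at ωB97M-V/def2-TZVP//B3LYP-D3(BJ)/def2-SVP in the gas phase lies 4.7 kcal/mol over the calculated value. On the product side, the blind forecast of -34.0 kcal/mol for the reaction energy in electronic energy between the separate, relaxed molecules of the two sides at ωB97M-V/def2-TZVP//B3LYP-D3(BJ)/def2-SVP in the gas phase lies 11.9 kcal/mol over the calculated value.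

What does the kind of energy do to this number? With vibrations at rest included, the result is a 19.1 kcal/mol barrier in electronic energy with zero-point energy above the separated molecules at ωB97M-V/def2-TZVP//B3LYP-D3(BJ)/def2-SVP in the gas phase. The thermal step leads to an 18.3 kcal/mol barrier in enthalpy above the separated molecules at ωB97M-V/def2-TZVP//B3LYP-D3(BJ)/def2-SVP in the gas phase. Next comes a 32.5 kcal/mol barrier in free energy (harmonic, 1 atm) above the separated molecules at ωB97M-V/def2-TZVP//B3LYP-D3(BJ)/def2-SVP in the gas phase.

What is the treatment of low modes after Grimme? Each vibration's entropy is placed between that of a harmonic oscillator and that of a free rotor, closer to the rotor the softer the vibration is, while zero-point energy and enthalpy stay harmonic. With it the same saddle point has a 33.1 kcal/mol barrier in free energy (low modes after Grimme, 1 atm) above the separated molecules at ωB97M-V/def2-TZVP//B3LYP-D3(BJ)/def2-SVP in the gas phase.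

Which standard state is meant? The harmonic treatment has a 30.6 kcal/mol barrier in free energy (harmonic, 1 M) above the separated molecules at ωB97M-V/def2-TZVP//B3LYP-D3(BJ)/def2-SVP in the gas phase, and the treatment after Grimme has a 31.2 kcal/mol barrier in free energy (low modes after Grimme, 1 M) above the separated molecules at ωB97M-V/def2-TZVP//B3LYP-D3(BJ)/def2-SVP in the gas phase.

What do other levels give on the same geometries? Side by side, the barrier in electronic energy above the separated molecules in the gas phase, always with the saddle point and the minima on both sides as optimised at B3LYP-D3(BJ)/def2-SVP, comes to 11.0 kcal/mol at B3LYP-D3(BJ)/def2-SVP, 14.7 kcal/mol at B3LYP-D3(BJ)/def2-TZVP, 9.3 kcal/mol at PBE0-D3(BJ)/def2-SVP, 16.7 kcal/mol at ωB97X-D/6-311+G(d,p) and 17.3 kcal/mol at ωB97M-V/def2-TZVP.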